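`[N-:1]=[N+:7]=[O:8].C[Si](C)(C)O[CH:2]=[CH2:5]>>C[Si](C)(C)O[C@@H:2]1[O:8][N:7]=[N:1][CH2:5]1`

`[N-:1]=[N+:7]=[O:8].CC(C)(C)[CH:2]=[CH2:5]>>CC(C)(C)[C@H:2]1[O:8][N:7]=[N:1][CH2:5]1`

As drawn, from left to right, either reaction is a 1,3-dipolar cycloaddition of nitrous oxide to an alkene.

The single change is the group on C2: a trimethylsiloxy group in the trimethylsiloxy member, a tert-butyl group in the tert-butyl member. The trimethylsiloxy member's alkene is a silyl enol ether, with C2 tied to an oxygen that carries the silicon and its three methyl groups. The tert-butyl member's alkene is tert-butylethylene, with C2 tied to a carbon that carries three methyl groups. In each alkene, C2 also holds one hydrogen and is double-bonded to C5, a methylene end. The partner in both reactions is nitrous oxide, a chain of N1, N7 and O8, drawn with a negative charge on N1 and a positive charge on N7. Two bonds form in both members: O8-C2 and N1-C5. No bond breaks as drawn. O8-N7 drops to a single bond, and C2-C5 drops to a single bond. The changed group sits directly on C2, an atom that gains a bond, and C5 carries only hydrogens. Each product is a neutral five-membered ring, running C2, O8, N7, N1, C5 and back to C2, with a double bond between the two nitrogens. The group stays on C2, now a stereocentre.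

The barriers are given in electronic energy, all of them at B3LYP-D3(BJ)/def2-SVP; no lower barrier is named where the two lie within 1.0 kcal/mol; the two barriers have the same kind of zero: the separated molecules; no structure is optimised anew in the solvent model: the geometries are the gas-phase ones. For the trimethylsiloxy member the barrier in the gas phase is 20.0 kcal/mol, for the tert-butyl member it is 21.6 kcal/mol: the two lie 1.6 kcal/mol apart, and the trimethylsiloxy member has the lower barrier. The trimethylsiloxy member's barrier stands at 19.9 kcal/mol and the tert-butyl member's at 21.7 kcal/mol in a conductor-like polarizable continuum model of toluene; the gap is 1.8 kcal/mol, and the lower barrier is the trimethylsiloxy member's. Set against the gas phase, the conductor-like model of toluene moves the trimethylsiloxy member's barrier by -0.1 kcal/mol and the tert-butyl member's by +0.1 kcal/mol; the gap between the two, counted as the tert-butyl member's barrier less the trimethylsiloxy member's, changes from +1.6 kcal/mol to +1.8 kcal/mol, by 0.2 kcal/mol. Over 245 counted pairs, made of 216 reactions of this class, a barrier's move has a median size of 0.2 kcal/mol, a gap's move one of 0.2 kcal/mol, and eight of ten gaps move by no more than 0.5 kcal/mol; taken over the 136 pairs whose gap is called in the gas phase: the same order in the conductor-like model of toluene in 129, the other order in none, too close to call in 7; this pair is one of those counted. If a further pair of this class is in question, the gap in the gas phase carries over to the conductor-like model of toluene as it is, within 0.5 kcal/mol in eight cases of ten; a barrier's own median move, 0.2 kcal/mol, does not exceed a gap's 0.2 kcal/mol; these numbers are on the change of medium alone, not on how true the continuum model is. The gap of this pair moves by 0.2 kcal/mol, which lies within the 0.5 kcal/mol that covers eight cases of ten; the trimethylsiloxy member has the lower barrier in the gas phase and in the conductor-like model of toluene alike: the order holds.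

How often such an estimate holds was counted on some computed cases of the class; for further cases it may hold less often.

On the same geometries the more reliable ωB97M-V/def2-TZVP gives gas-phase barriers of 27.0 kcal/mol for the trimethylsiloxy member and 27.3 kcal/mol for the tert-butyl member. By those values the two barriers are too close to rank. In toluene, by the same solvent shifts as above, they become 26.9 kcal/mol for the trimethylsiloxy member and 27.4 kcal/mol for the tert-butyl member, so there the two barriers are too close to rank.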